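Which new bond at the saddle point is the shorter: the one to the carbon bearing the aryl ring, or the one to the carbon bearing the aldehyde group? I write the step down before anything else. `C(=O)/[CH:9]=[CH:6]/c1cccc(c1)OCCc1ccccc1.[cH:5]1o[cH:7][cH:1][cH:4]1>>C(c1ccccc1)COc1cc([C@@H:6]2[C@@H:5]3[CH:4]=[CH:1][C@H:7]([C@H:9]2C=O)O3)ccc1`

I read the substrate. C9 and C6 are the alkene carbons. C9 carries the aldehyde group. C6 carries the aryl ring with its ether chain. Now the furan. Its oxygen is bonded to C5 and C7, and C4 and C1 complete the ring.

As drawn, the step is a Diels-Alder reaction.

I list the changes. C6-C5 forms. C9-C7 forms. No bond breaks as drawn. C9-C6 drops to a single bond. C5-C4 and C1-C7 drop to single bonds too. C4-C1 becomes double. The product is a six-membered carbon ring spanned by the oxygen.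

I have three questions now. How long are the new bonds at the saddle point? How far has each changed bond moved there? Which way does charge go between the two molecules? Behind the structures and energies stands a neural network potential named OrbMol v2. The potential approximates ωB97M-V with def2-TZVPD. Energies and geometries both carry a correction from a small network taught on like steps at the potential's target DFT level.

I take the transition state. GFN2-xTB supplied both the charges and the Wiberg bond orders. C9-C7 in the transition structure, 2.12 Å, is longer than C6-C5, 2.06 Å. That gives me the lengths. Now the bond orders. The new bonds carry a bond order of 0.41 for C6-C5 at the saddle point and a bond order of 0.35 for C9-C7. The alkene bond has a bond order of 1.36 for C9-C6. In the furan ring I find a bond order of 1.28 for C5-C4, a bond order of 1.57 for C4-C1 and a bond order of 1.30 for C1-C7.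

I check the other side of the step. It has C6-C5 at 1.57 Å at the end of the path and C9-C7 measuring 1.57 Å in the path's last minimum.

Next, the charge. The furan has given up electron density at the saddle point, and the substrate has taken up electron density at the transition state.

How large is the barrier? Gas-phase electronic energy is meant, measured from the separated molecules. The calculation finds a 20.6 kcal/mol barrier. Where does the step finish? It has a reaction energy that comes to -7.5 kcal/mol, between the separate, relaxed molecules of both sides. The path started from one starting conformer. The carbonyl group on the alkene lies away from the diene (exo), and the other approach is not told here.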